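Start with the drawing in front of you: `C[C@@:5]1(Br)[CH2:2][O:4][C:8]1=O>>C[C:5](Br)=[C:8]=O.[CH2:2]=[O:4]`. What sits on the reacting atoms? C5 carries a methyl group and a bromine, and it is bonded to the carbonyl carbon C8. C2 is a plain methylene carbon with two hydrogens, and O4 links it to C8. The reactant holds one ring, and you can count four atoms in it.

Now compare the two sides of the arrow. Which bonds have to go? Two ring bonds break, C5-C2 and O4-C8. What happens to the other two ring bonds? C5-C8 rises to a double bond, and C2-O4 rises to a double bond. C5 keeps its methyl group and its bromine, and C8 keeps its carbonyl oxygen. One molecule has become two.

As drawn, from left to right, this step is a [2+2] cycloreversion of a beta-lactone to a ketene and a carbonyl compound.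

That drawing leaves several questions open, and you should keep them in mind. Does an intermediate lie between the two sides? How long are the breaking bonds at the top of the path? What does the charge do on the atoms that leave together? How high is the climb, and where does it end?

Take the intermediate question straight away. The path runs in one stage.

Now for the bonds. You begin with C5-C2 at 1.54 Å at the reactant end of the path, alongside O4-C8 at 1.37 Å. Move to the transition state, and the optimised structure has 2.16 Å for C5-C2 and 2.00 Å for O4-C8 at the transition state.

Lengths alone leave you asking how much bonding remains, and for that you need a definition: the bond orders are of Wiberg's kind, in the IAO basis and the charges are IAO charges, at B3LYP-D3(BJ)/def2-SVP. With that settled, look at the breaking pair. The bond order of C5-C2 at the transition state, 0.34, is larger than that of O4-C8, 0.28. How far has each one come? C5-C2 has made 65% of its change in bond order at the transition state, and O4-C8 has made 75% of its change in bond order. How evenly do they go? The computed structure has a synchronicity of 0.93 at the transition state. The other two ring bonds stand at C5-C8 with a bond order of 1.33 at the transition state and C2-O4 with a bond order of 1.47.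

Where does this put the transition state between the two ends? The saddle point is late.

What about charge on the methylene carbon and its oxygen? The methylene carbon has a charge of -0.04 e on C2 at the reactant end of the path, next to a charge of 0.10 e on C2 at the transition state. The oxygen has a charge of -0.35 e on O4 at the reactant end of the path, next to a charge of -0.45 e on O4 at the transition state.

So how high is the climb? Note the convention: unless something else is named, an energy here is an electronic energy at ωB97X-D/def2-SVP on geometries from B3LYP-D3(BJ)/def2-SVP in the gas phase and a barrier is counted from the reactant at its lowest located minimum. The calculation gives a 67.5 kcal/mol barrier at ωB97X-D/def2-SVP//B3LYP-D3(BJ)/def2-SVP in the gas phase, in electronic energy, above the reactant at its lowest located minimum.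

And where does the step end? In the calculation, it ends with a reaction energy of 45.4 kcal/mol at ωB97X-D/def2-SVP//B3LYP-D3(BJ)/def2-SVP in the gas phase, in electronic energy, between the separate, relaxed molecules of the two sides.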